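Read off the drawn structures, the first partner `C[c:6]1[cH:1][cH:9]c(=O)o[cH:3]1` is a six-membered ring that holds one ring oxygen and, next to it, a carbonyl carbon. C3 is bonded to the ring oxygen and C9 to the carbonyl carbon. C6, the neighbour of C3, bears a methyl group, and C1 links C6 to C9. The second partner `CO[C:2]#[C:7]C` is an alkyne: C2 bears the methoxy group and C7 a methyl group. In the product `CO[C:2]1=[C:7](C)[C@H:3]2OC(=O)[C@@H:9]1[CH:1]=[C:6]2C` two new bonds are drawn. C9-C2 forms and C3-C7 forms, so the ester unit becomes a bridge across a new ring. In the same step C9-C1 drops to a single bond and C6-C3 drops to a single bond, C1-C6 rises to a double bond, and the triple bond C2-C7 is drawn as a double bond in the product. No bond is marked as breaking.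

What would one expect from these structures alone? The forecaster reasoned that the carbonyl group withdraws density from the ring carbons, and it thought C3 to be the most electrophilic terminus. The forecaster argued that the methoxy oxygen donates into the triple bond, so that the excess density should gather on C7. The contact between C3 and C7 was therefore expected to be the strongest, and C3-C7 was expected to change before C9-C2. The forecaster nevertheless expected a single barrier, since it pictured no charged intermediate in the gas phase. The barrier was expected to be raised by the loss of delocalisation in the ring and by the bridged skeleton. The forecaster thought that the methoxy group and the ester would bring it down again. The transition state was expected to lie at a central position along the path.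

Two conventions come before the numbers. For the energies, what follows is electronic energy at B3LYP-D3(BJ)/def2-SVP in the gas phase wherever nothing else is named, with each barrier counted from the complex of the two partners. For the bonding, by bond order is meant the Wiberg bond order in the IAO basis, by charge the IAO charge.

The path is followed from the reactant end, and the thing to look at is the pair of contacts between the ring termini and the alkyne carbons. 23% into the stretch of the path in which the bonds change, the electronic energy at B3LYP-D3(BJ)/def2-SVP in the gas phase stands at 25.6 kcal/mol above the complex of the two partners; C9-C2 is 2.41 Å long (bond order 0.15), C3-C7 is 2.41 Å long (0.16). Where along this stretch does the top of the profile lie? In the calculation, the transition state comes at 38% of the stretch of the path in which the bonds change. As to its position, the blind forecast that the transition state would be central does not hold: judged by how far the bond changes have come, the transition state is early.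

The height of that top is the next question. The path's own profile culminates in a 28.1 kcal/mol barrier in electronic energy above the complex of the two partners at B3LYP-D3(BJ)/def2-SVP in the gas phase. A single-point energy on the same geometries yields a 29.7 kcal/mol barrier in electronic energy above the complex of the two partners at ωB97M-V/def2-TZVP//B3LYP-D3(BJ)/def2-SVP in the gas phase. The blind forecast of 22.0 kcal/mol for the barrier in electronic energy above the complex of the two partners at B3LYP-D3(BJ)/def2-SVP in the gas phase lies 6.1 kcal/mol under the calculated value.

How do the two forming bonds compare at the top? There, C3-C7 and C9-C2 are about equally far along at the transition state. Concerning the sequence, the blind forecast that C3-C7 would change before C9-C2 along the path stays open: the calculation does not settle it. On the shape of the profile, the forecast that the path would run in one stage holds: along the path the bonds change in one stage.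

What remains is the product end, where the same two contacts are to be read once again alongside the energy. 97% into the stretch of the path in which the bonds change, the electronic energy at B3LYP-D3(BJ)/def2-SVP in the gas phase stands at 18.2 kcal/mol below the complex of the two partners; C9-C2 is 1.65 Å long (bond order 0.89), C3-C7 is 1.61 Å long (0.93).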